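In `[CH2:4]=[N+:9]=[N-:1].COC(OC)[CH:8]=[C:5](C)C>>COC(OC)[C@H:8]1[N:1]=[N:9][CH2:4][C:5]1(C)C`, two bonds have to be made: C4-C5 and N1-C8. C4-N9 drops to a single bond, and C5-C8 drops to a single bond. The step drawn here, read from left to right, is a 1,3-dipolar cycloaddition of a diazo compound to an alkene.

C4 is the methylene end of the diazo unit, and N1 is its terminal nitrogen. On the alkene, C5 carries two methyl groups, while C8 carries a hydrogen and the carbon with the two methoxy groups. The drawn product is a ring of five atoms: C4, C5, C8, N1 and N9. At the saddle point the reacting atoms form a ring of five atoms. The saddle point and the minima on both sides were optimised at B3LYP-D3(BJ)/def2-SVP in the gas phase, and each further level below is a single point on those geometries.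

How high is the barrier at each level, and what reaction energy stands beside it? How large is the shift against the level of the geometry when another basis set or another functional is used?

The setting, unless another is named: electronic energy, B3LYP-D3(BJ)/def2-SVP, the gas phase, with a barrier measured from the separated molecules. The level of the geometry itself has a 13.6 kcal/mol barrier in electronic energy above the separated molecules at B3LYP-D3(BJ)/def2-SVP in the gas phase. For the whole step the calculation arrives at a reaction energy of -34.4 kcal/mol in electronic energy between the separate, relaxed molecules of the two sides at B3LYP-D3(BJ)/def2-SVP in the gas phase.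

The first functional stays in place while the basis set changes. The barrier now comes out as a 16.4 kcal/mol barrier in electronic energy above the separated molecules at B3LYP-D3(BJ)/def2-TZVP//B3LYP-D3(BJ)/def2-SVP in the gas phase. Beside it stands a reaction energy of -29.1 kcal/mol in electronic energy between the separate, relaxed molecules of the two sides at B3LYP-D3(BJ)/def2-TZVP//B3LYP-D3(BJ)/def2-SVP in the gas phase. With B3LYP-D3(BJ)/def2-SVP as the reference, B3LYP-D3(BJ)/def2-TZVP//B3LYP-D3(BJ)/def2-SVP gives a barrier, counted from the separated molecules, that is 2.8 kcal/mol higher, in electronic energy in the gas phase.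

Another functional enters with PBE0-D3(BJ)/def2-TZVP. The saddle point here carries a 15.5 kcal/mol barrier in electronic energy above the separated molecules at PBE0-D3(BJ)/def2-TZVP//B3LYP-D3(BJ)/def2-SVP in the gas phase. The step as a whole comes to a reaction energy of -38.9 kcal/mol in electronic energy between the separate, relaxed molecules of the two sides at PBE0-D3(BJ)/def2-TZVP//B3LYP-D3(BJ)/def2-SVP in the gas phase. With B3LYP-D3(BJ)/def2-SVP as the reference, PBE0-D3(BJ)/def2-TZVP//B3LYP-D3(BJ)/def2-SVP gives a barrier, counted from the separated molecules, that is 1.9 kcal/mol higher, in electronic energy in the gas phase.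

A third functional is then taken with three basis sets in turn. Its first pairing yields a 16.7 kcal/mol barrier in electronic energy above the separated molecules at ωB97X-D/def2-SVP//B3LYP-D3(BJ)/def2-SVP in the gas phase. The two sides of the step are separated by a reaction energy of -41.8 kcal/mol in electronic energy between the separate, relaxed molecules of the two sides at ωB97X-D/def2-SVP//B3LYP-D3(BJ)/def2-SVP in the gas phase. With B3LYP-D3(BJ)/def2-SVP as the reference, ωB97X-D/def2-SVP//B3LYP-D3(BJ)/def2-SVP gives a barrier, counted from the separated molecules, that is 3.1 kcal/mol higher, in electronic energy in the gas phase.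

The second pairing yields a 19.5 kcal/mol barrier in electronic energy above the separated molecules at ωB97X-D/def2-TZVP//B3LYP-D3(BJ)/def2-SVP in the gas phase. Alongside stands a reaction energy of -37.1 kcal/mol in electronic energy between the separate, relaxed molecules of the two sides at ωB97X-D/def2-TZVP//B3LYP-D3(BJ)/def2-SVP in the gas phase. With B3LYP-D3(BJ)/def2-SVP as the reference, ωB97X-D/def2-TZVP//B3LYP-D3(BJ)/def2-SVP gives a barrier, counted from the separated molecules, that is 5.9 kcal/mol higher, in electronic energy in the gas phase.

The third pairing yields a 17.0 kcal/mol barrier in electronic energy above the separated molecules at ωB97X-D/6-311+G(d,p)//B3LYP-D3(BJ)/def2-SVP in the gas phase. For the whole step the figure is a reaction energy of -40.1 kcal/mol in electronic energy between the separate, relaxed molecules of the two sides at ωB97X-D/6-311+G(d,p)//B3LYP-D3(BJ)/def2-SVP in the gas phase. With B3LYP-D3(BJ)/def2-SVP as the reference, ωB97X-D/6-311+G(d,p)//B3LYP-D3(BJ)/def2-SVP gives a barrier, counted from the separated molecules, that is 3.4 kcal/mol higher, in electronic energy in the gas phase.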